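`C/[C:7](C[C:2](=O)[NH2:3])=[CH:1]\N`

Which bond to the amide carbon C2 gives way when `C/C(=C\N)CC(N)=O` rearranges, the one to nitrogen or the one to carbon?

What does the reactant offer? With the labels of channel 2 it reads `C/[C:7](C[C:2](=O)[NH2:3])=[CH:1]\N`. C7 and C1 share a double bond. C7 carries a methyl group and a methylene group, and that methylene group holds the amide carbon C2. C1 carries an amino group. C2 itself is bonded to a carbonyl oxygen and to the amide nitrogen N3.

What does channel 2 do with this? Its reaction is `C/[C:7](C[C:2](=O)[NH2:3])=[CH:1]\N>>C[C:7]1([CH:1](N)[NH2:3])C[C:2]1=O`. C2-C7 forms and closes a three-membered ring that holds the carbonyl group. C2-N3 breaks, and N3-C1 forms, so that the product has two amino groups on C1. C7-C1 drops to a single bond.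

What does channel 1 do? Its reaction is `C/[C:7](=[CH:1]\N)[CH2:6][C:2](N)=O>>C[C:7]([CH:1](N)[C:2](N)=O)=[CH2:6]`. Here the amide group stays whole. C6-C2 breaks, and C2-C1 forms, so that the amide group sits on the carbon that holds the amino group. C6-C7 rises to a double bond, and C7-C1 drops to a single bond. The product is an open chain.

What do the two saddle points have in common? In each, the reacting atoms form a ring of four atoms, and in each that ring contains C2, C7 and C1. The fourth atom is N3 in channel 2 and C6 in channel 1. In both, the transition state is central in both channels.

How far has each bond of channel 2 come at its saddle point? A word on the measure: the charges are IAO charges and the bond orders are of Wiberg's kind, in the IAO basis, at B3LYP-D3(BJ)/def2-SVP on the data set's geometries. For the two new bonds, C2-C7 stands at 65% of its change in bond order at the transition state of channel 2, and N3-C1 stands at 53% of its change in bond order. For the bond that breaks, C2-N3 stands at 37% of its change in bond order. Set against the ring-closing bond, at the transition state of channel 2, C2-N3 is less advanced than C2-C7. Set against the new bond to nitrogen, at the transition state of channel 2, C2-N3 is less advanced than N3-C1.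

How far have the bonds of channel 1 come? In the bond orders, C2-C1 stands at 58% of its change in bond order at the transition state of channel 1, and C6-C2 stands at 44% of its change in bond order.

Where do the products lie in energy? On the convention: what follows is electronic energy at B3LYP-D3/TZVP in the gas phase wherever nothing else is named, with each barrier counted from the reactant as the data set optimised it on its own. The energies are the RGD1 data set's own, at B3LYP-D3/TZVP; the set assigned each saddle point to its reaction with a trained classifier and reports no path followed from any of them at a DFT level; bond orders and charges are ours, at B3LYP-D3(BJ)/def2-SVP on the data set's geometries. For the two product sides, the reaction energy in electronic energy at B3LYP-D3/TZVP in the gas phase (between the molecules of the two sides, each as the data set optimised it on its own) on channel 1, 5.1 kcal/mol, is lower than that on channel 2, 45.6 kcal/mol.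

How high are the two barriers? The computed values say that from channel 1 to channel 2 the barrier in electronic energy at B3LYP-D3/TZVP in the gas phase (above the reactant as the data set optimised it on its own) goes down by 11.1 kcal/mol, from 84.5 kcal/mol to 73.4 kcal/mol.

What can be said of the outcome? No winner is named among these channels: the data set holds further channels from this reactant that are not told here.

How is the charge spread over the four reacting atoms? The saddle point of channel 2 shows a charge of -0.43 e on N3 at the transition state of channel 2, a charge of 0.13 e on C1 and a charge of -0.12 e on C7. The saddle point of channel 1 shows a charge of -0.37 e on C6 at the transition state of channel 1 and a charge of -0.08 e on C1. On the atom that both channels rebond, the charge on C2 at the transition state of channel 2, 0.38 e, is more negative than that at the transition state of channel 1, 0.42 e.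

Does the charge on C2 go along with the barrier here? In this pair the lower barrier in electronic energy at B3LYP-D3/TZVP in the gas phase goes with the less positive charge on C2 at the transition state.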